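Take the bonds of `FC(F)[CH2:9][OH:1].C1CC([N:7]=[CH2:3])C1>>FC(F)[CH:9]=[O:1].C1CC([NH:7][CH3:3])C1`: H9-C3 and H1-N7 form, while H9-C9 and O1-H1 break. In the drawing, C9-O1 rises to a double bond and C3-N7 drops to a single bond. As drawn, from left to right, this step is an uncatalysed transfer of two hydrogens from an alcohol to an imine.

What has to be known before any energy is trusted? To begin with, where the structures come from: the saddle point and the minima on both sides were optimised at B3LYP-D3(BJ)/def2-SVP, and every other level named here is a single point on those geometries. Two questions are open. How high is the barrier to carrying H1 and H9 across to the imine, and how much does the answer depend on the level that delivers it? Does the reaction energy depend on the level too?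

Energies are given in electronic energy at B3LYP-D3(BJ)/def2-SVP in the gas phase and a barrier is counted from the separated molecules, unless something else is named. For the geometry's own level, the calculation finds a barrier that comes to 15.7 kcal/mol in electronic energy above the separated molecules at B3LYP-D3(BJ)/def2-SVP in the gas phase. The step carries a reaction energy of -0.7 kcal/mol in electronic energy between the separate, relaxed molecules of the two sides at B3LYP-D3(BJ)/def2-SVP in the gas phase.

How much of that barrier rests on the dispersion term? At B3LYP-D3(BJ)/def2-SVP, in electronic energy, the D3(BJ) dispersion term lowers the barrier, counted from the separated molecules, by 6.3 kcal/mol. With that term absent, the step has a barrier that comes to 22.0 kcal/mol in electronic energy above the separated molecules at B3LYP/def2-SVP//B3LYP-D3(BJ)/def2-SVP in the gas phase. Beside it stands a reaction energy of -0.3 kcal/mol in electronic energy between the separate, relaxed molecules of the two sides at B3LYP/def2-SVP//B3LYP-D3(BJ)/def2-SVP in the gas phase.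

A sceptic next asks about the basis set. The computed answer is a barrier that comes to 23.8 kcal/mol in electronic energy above the separated molecules at B3LYP/6-31G(d)//B3LYP-D3(BJ)/def2-SVP in the gas phase. Its partner is a reaction energy of -1.0 kcal/mol in electronic energy between the separate, relaxed molecules of the two sides at B3LYP/6-31G(d)//B3LYP-D3(BJ)/def2-SVP in the gas phase. Against the geometry's own level, from B3LYP-D3(BJ)/def2-SVP to B3LYP/6-31G(d)//B3LYP-D3(BJ)/def2-SVP the barrier, counted from the separated molecules, rises by 8.1 kcal/mol; both barriers are in electronic energy in the gas phase.

What does ωB97X-D/def2-SVP make of this saddle point? It yields a barrier that comes to 19.9 kcal/mol in electronic energy above the separated molecules at ωB97X-D/def2-SVP//B3LYP-D3(BJ)/def2-SVP in the gas phase. For the two sides there is a reaction energy of -1.9 kcal/mol in electronic energy between the separate, relaxed molecules of the two sides at ωB97X-D/def2-SVP//B3LYP-D3(BJ)/def2-SVP in the gas phase. The shift needs stating as well: from B3LYP-D3(BJ)/def2-SVP to ωB97X-D/def2-SVP//B3LYP-D3(BJ)/def2-SVP the barrier, counted from the separated molecules, rises by 4.2 kcal/mol; both barriers are in electronic energy in the gas phase.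

One level remains to be questioned, ωB97X-D/def2-TZVP. Here the step has a barrier that comes to 25.3 kcal/mol in electronic energy above the separated molecules at ωB97X-D/def2-TZVP//B3LYP-D3(BJ)/def2-SVP in the gas phase. The two sides stand at a reaction energy of -1.0 kcal/mol in electronic energy between the separate, relaxed molecules of the two sides at ωB97X-D/def2-TZVP//B3LYP-D3(BJ)/def2-SVP in the gas phase. Measured against the starting level, from B3LYP-D3(BJ)/def2-SVP to ωB97X-D/def2-TZVP//B3LYP-D3(BJ)/def2-SVP the barrier, counted from the separated molecules, rises by 9.6 kcal/mol; both barriers are in electronic energy in the gas phase.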